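`FC(F)[CH2:1][OH:3].C[C:9](C)=[N:5]c1cccnc1`

Start with what the drawing settles. C1 carries the hydroxyl oxygen O3 and two hydrogens, and a difluoromethyl group stands next to it; C9 carries two methyl groups and a double bond to N5, and N5 carries a pyridyl ring. As drawn, the change runs `FC(F)[CH2:1][OH:3].C[C:9](C)=[N:5]c1cccnc1>>FC(F)[CH:1]=[O:3].C[CH:9](C)[NH:5]c1cccnc1`. As drawn, from left to right, this step is an uncatalysed transfer of two hydrogens from an alcohol to an imine.

Which bonds must change? H1-C1 and O3-H3 break, while H1-C9 and H3-N5 form. C1-O3 rises to a double bond and C9-N5 drops to a single bond.

How costly should that be? The forecaster reasoned that a neutral pair with no metal or strong acid would pay for distortion and partial charge separation at the saddle point. The difluoromethyl group was thought to make H1 a poorer hydride donor. The two methyl groups on C9 should make that carbon less eager to accept a hydride. The forecaster mistakenly thought the pyridyl ring should help by making N5 a reasonable proton acceptor; in fact that ring withdraws electrons and makes N5 less basic.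

What of the balance of the step? The forecaster expected two effects to nearly cancel. Making the aldehyde should cost energy, and the fluorines should add to that cost. Saturating the imine should pay back a comparable amount. The forecaster concluded that the step would end slightly uphill.

A value means nothing until its convention is fixed: the level is ωB97M-V/def2-TZVP//B3LYP-D3(BJ)/def2-SVP in the gas phase, the energies are given in electronic energy and a barrier is counted from the separated molecules, unless something else is named. How high is the saddle point, then? The calculation places it at a 30.4 kcal/mol barrier at ωB97M-V/def2-TZVP//B3LYP-D3(BJ)/def2-SVP in the gas phase, in electronic energy, above the separated molecules. The blind forecast of 42.0 kcal/mol for the barrier in electronic energy above the separated molecules at ωB97M-V/def2-TZVP//B3LYP-D3(BJ)/def2-SVP in the gas phase was 11.6 kcal/mol too high.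

Two molecules need not stay apart. What does the count look like from the complex they form? The calculation shows a 37.3 kcal/mol barrier at ωB97M-V/def2-TZVP//B3LYP-D3(BJ)/def2-SVP in the gas phase, in electronic energy, above the complex of the two partners.

How far apart do the two zeros lie? Counted from the complex of the two partners the barrier in electronic energy at B3LYP-D3(BJ)/def2-SVP in the gas phase is 11.3 kcal/mol higher than counted from the separated molecules. One caution: in a basis of this size each partner borrows the other's basis functions once the two are close, which lowers the complex and the transition state by a few kcal/mol against the separated molecules (basis-set superposition).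

Now hold the structures still and change the method. Keeping the structures of the saddle point and of the minima on both sides as B3LYP-D3(BJ)/def2-SVP gave them, the barrier in electronic energy above the separated molecules in the gas phase is 19.0 kcal/mol at B3LYP-D3(BJ)/def2-SVP, 28.8 kcal/mol at B3LYP/6-31G(d), 20.8 kcal/mol at B3LYP-D3(BJ)/6-31G(d), 25.5 kcal/mol at B3LYP-D3(BJ)/def2-TZVP and 30.4 kcal/mol at ωB97M-V/def2-TZVP. Each shift can then be taken alone. From B3LYP-D3(BJ)/def2-SVP to B3LYP-D3(BJ)/def2-TZVP//B3LYP-D3(BJ)/def2-SVP the barrier, counted from the separated molecules, rises by 6.5 kcal/mol; both barriers are in electronic energy in the gas phase. Next, from B3LYP-D3(BJ)/def2-SVP to B3LYP-D3(BJ)/6-31G(d)//B3LYP-D3(BJ)/def2-SVP the barrier, counted from the separated molecules, rises by 1.8 kcal/mol; both barriers are in electronic energy in the gas phase. Then, from B3LYP-D3(BJ)/def2-SVP to B3LYP/6-31G(d)//B3LYP-D3(BJ)/def2-SVP the barrier, counted from the separated molecules, rises by 9.8 kcal/mol; both barriers are in electronic energy in the gas phase.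

Does a surrounding continuum alter the count? Going from the gas phase to a conductor-like polarizable continuum model of acetonitrile at B3LYP-D3(BJ)/def2-SVP, in electronic energy, raises the barrier, counted from the separated molecules, by 1.5 kcal/mol. Likewise, going from the gas phase to the SMD (solvation model based on density) continuum model of acetonitrile at B3LYP-D3(BJ)/def2-SVP, in electronic energy, raises the barrier, counted from the separated molecules, by 1.6 kcal/mol. For the other solvent, going from the gas phase to a conductor-like polarizable continuum model of toluene at B3LYP-D3(BJ)/def2-SVP, in electronic energy, moves the barrier, counted from the separated molecules, by 0.9 kcal/mol: the two values count as about the same. With its second model, going from the gas phase to the SMD (solvation model based on density) continuum model of toluene at B3LYP-D3(BJ)/def2-SVP, in electronic energy, raises the barrier, counted from the separated molecules, by 1.1 kcal/mol.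

Where does the step lead? The separated products stand at a 3.6 kcal/mol reaction energy at ωB97M-V/def2-TZVP//B3LYP-D3(BJ)/def2-SVP in the gas phase, in electronic energy, between the separate, relaxed molecules of the two sides. The blind forecast of 3.0 kcal/mol for the reaction energy in electronic energy between the separate, relaxed molecules of the two sides at ωB97M-V/def2-TZVP//B3LYP-D3(BJ)/def2-SVP in the gas phase was 0.6 kcal/mol too low, which counts as a hit. The path itself shows a 9.7 kcal/mol reaction energy at ωB97M-V/def2-TZVP//B3LYP-D3(BJ)/def2-SVP in the gas phase, in electronic energy, between the minima at the two ends of the path. The geometry's own method yields a 9.8 kcal/mol reaction energy at B3LYP-D3(BJ)/def2-SVP in the gas phase, in electronic energy, between the minima at the two ends of the path.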